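`CC(C)/[CH:9]=[S+:8]/[O-:4].CC/[CH:3]=[CH:7]/C`

What changes in this ring-forming reaction when the ethyl group on C3 is swapped for a methoxy group?

Good question; let us begin with what stays the same. In both reactions the molecule `CC(C)/[CH:9]=[S+:8]/[O-:4]` brings C9, S8 and O4, and the alkene brings C3 and C7, with a methyl group on C7. The ethyl reaction is drawn as `CC(C)/[CH:9]=[S+:8]/[O-:4].CC/[CH:3]=[CH:7]/C>>CC[C@H:3]1[C@@H:9](C(C)C)[S:8][O:4][C@@H:7]1C`, and the methoxy reaction as `CC(C)/[CH:9]=[S+:8]/[O-:4].CO/[CH:3]=[CH:7]/C>>CO[C@@H:3]1[C@H:9](C(C)C)[S:8][O:4][C@H:7]1C`. In each, C9-C3 forms and O4-C7 forms. C9-S8 drops to a single bond, and C3-C7 drops to a single bond. The product ring holds five atoms: C3, C9, S8, O4 and C7.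

The one change sits on C3: it carries the ethyl group in one member and the methoxy group in the other. C3 is itself a reacting atom, one end of the new bond C9-C3. What does the swap do to the barrier? How long are the new bonds at the transition state? Where does the step end?

For the energies, unless something else is named, an energy here is an electronic energy at ωB97M-V/def2-TZVP on geometries from B3LYP-D3(BJ)/def2-SVP in the gas phase and a barrier is counted from the separated molecules. The calculation has it that going from the methoxy member to the ethyl member lowers the barrier in electronic energy above the separated molecules at ωB97M-V/def2-TZVP//B3LYP-D3(BJ)/def2-SVP in the gas phase by 3.4 kcal/mol, from 22.7 kcal/mol to 19.3 kcal/mol. Beside that stands a second pair of barriers: the barrier in electronic energy above the separated molecules at B3LYP-D3(BJ)/def2-SVP in the gas phase for the methoxy member, 10.4 kcal/mol, is higher than that for the ethyl member, 8.1 kcal/mol.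

Now to each transition state. The group stands on C3. The bond to ask about now is C9-C3: how long is it in each member? C9-C3 at the transition state of the methoxy member, 2.12 Å, is shorter than that bond at the transition state of the ethyl member, 2.20 Å. Then O4-C7, the bond at the methyl-bearing carbon: how long is that one? O4-C7 at the transition state of the ethyl member, 2.23 Å, is longer than that bond at the transition state of the methoxy member, 2.17 Å.

How far have the bonds come? Here, by bond order is meant the Wiberg bond order in the IAO basis, at B3LYP-D3(BJ)/def2-SVP. The transition state is early in both members. The two members are about the same in the mean share of their change in bond order that the two forming bonds have made and the synchronicity, all at the transition state.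

The step ends in the ring, and in the calculation the reaction energy in electronic energy between the separate, relaxed molecules of the two sides at ωB97M-V/def2-TZVP//B3LYP-D3(BJ)/def2-SVP in the gas phase for the ethyl member, -35.0 kcal/mol, is lower than that for the methoxy member, -33.3 kcal/mol.

How does the O4-C7 distance at the transition state go with the barrier? In this pair the lower barrier in electronic energy above the separated molecules at ωB97M-V/def2-TZVP//B3LYP-D3(BJ)/def2-SVP in the gas phase goes with the longer O4-C7 distance at the transition state.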